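`CC=[C:4]=[O:5].CO[CH:9]=[C:2]=O`

C9-C4 and C2-O5 are the bonds to make, and you find their atoms in the reaction as drawn: `CC=[C:4]=[O:5].CO[CH:9]=[C:2]=O>>C/C=[C:4]1\[O:5][C:2](=O)[C@H:9]1OC`.

The step drawn here, read from left to right, is a [2+2] cycloaddition of two ketenes to a 4-alkylidene beta-lactone (the diketene type).

What are the two molecules? On the left stands methylketene, `CC=[C:4]=[O:5]`: a carbon bearing one hydrogen and a methyl group is double-bonded to C4, and C4 is double-bonded to O5. Beside it stands methoxyketene, `CO[CH:9]=[C:2]=O`: C9 bears one hydrogen and a methoxy group and is double-bonded to C2, and C2 is double-bonded to an unlabelled oxygen. So C4 and C2 each stand between two double bonds, and the two ketenes differ in the group they carry.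

Which atoms does each molecule bring to the new bonds? Methylketene brings C4 and O5, a carbon and its oxygen. Methoxyketene brings C9 and C2, the two carbons of its carbon-carbon double bond. C9, the carbon with the methoxy group, forms a new bond to C4. C2 forms a new bond to O5.

What happens to the old bonds? C9-C2 drops to a single bond, and C4-O5 drops to a single bond. Does any bond break outright? None does: both molecules enter whole, and the product holds every atom of both.

What is new in the product, `C/C=[C:4]1\[O:5][C:2](=O)[C@H:9]1OC`? A four-membered ring of C4, O5, C2 and C9, with O5 as its one oxygen. C4 now bears an exocyclic double bond to the carbon with the methyl group. C2 bears a carbonyl oxygen and O5, an ester link inside the ring. C9 bears its hydrogen and its methoxy group, and the drawing fixes the configuration there, as well as the geometry of the exocyclic double bond.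

B3LYP-D3(BJ)/def2-SVP for energies, geometries and harmonic frequencies alike, ideal gases at 298.15 K and 1 atm each; in this class two molecules meet at the saddle point, and barriers count from the separated molecules.

A Gibbs free energy of activation adds to the electronic barrier the changes in zero-point energy, thermal enthalpy and, times minus the temperature, entropy.

12.1 kcal/mol in electronic energy, 25.7 kcal/mol in free energy: a correction of +13.6 kcal/mol.

The entropy term alone comes to +12.8 kcal/mol: at the saddle point two molecules move as one unit, and free motion has turned into vibration.

272 reactions of the class are counted: their median correction is +14.0 kcal/mol, and four of five run from +13.1 kcal/mol to +14.9 kcal/mol; here it lies inside that range.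

Adding 14.0 kcal/mol to the electronic barrier of each of these reactions gave the one in free energy to within 0.9 kcal/mol in at least four cases in five: the margin to keep.

12.1 kcal/mol plus 14.0 kcal/mol makes 26.1 kcal/mol; computed: 25.7 kcal/mol; the gap, 0.4 kcal/mol, lies inside the margin.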